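On first seeing `Clc1ccccc1[N:8]=[N+:7]=[N-:3].C1C[CH:2]=[CH:9]O1>>Clc1ccccc1[N:8]1[N:7]=[N:3][C@@H:2]2CCO[C@H:9]12`, the forecaster reasoned that the ring oxygen would push electron density onto C2, and that this carbon should attack the terminal nitrogen N3. The step drawn here, read from left to right, is a 1,3-dipolar cycloaddition of an azide to an alkene. Partner A is `[N-:3]=[N+:7]=[N:8]c1ccccc1Cl`, which bears N3, N7 and N8, and partner B is `[CH:2]1=[CH:9]OCC1`, which bears C2 and C9. The drawing itself settles a few things. N3 is the end nitrogen, N8 carries the chlorophenyl ring, and C9 is the alkene carbon joined to the ring oxygen. Two bonds form, N8-C9 and N3-C2, and in the product N8, N7, N3, C2 and C9 stand in a five-membered ring that shares C2 and C9 with the oxygen ring.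

Beyond the drawing, everything is expectation. The forecaster reasoned that N8 would close onto C9, which it pictured as partially positive. The forecaster expected the two new bonds to differ in polarity, and it expected N3-C2 to be the shorter and N8-C9 the longer at the transition state. What should the climb cost? The forecaster argued that the linear azide would have to bend toward the ring geometry at a price. It reasoned that the loss of translational and rotational entropy would add a penalty, and it thought that the ring oxygen would ease the climb somewhat. Where should the saddle point lie along the path? The forecaster judged that both new bonds would still be long and the reactant geometries only partly deformed, and it concluded that a strongly exergonic step would have an early transition state.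

What has to be known first is where the atoms stand at the saddle point. The optimised structure has an N3-C2 distance of 2.08 Å at the transition state, and the forecast of 2.10 Å for N3-C2 came out 0.02 Å too long, which counts as a hit. For the carbon bearing the ring oxygen, the saddle point has an N8-C9 distance of 2.28 Å. The forecast of 2.40 Å for N8-C9 came out 0.12 Å too long, which counts as a hit. How far are those distances from finished bonds? The new ring ends with an N8-C9 distance of 1.45 Å at the product end of the path and an N3-C2 distance of 1.48 Å.

How much bonding do the distances at the saddle point carry? Here, by bond order is meant the Wiberg bond order in the IAO basis, by charge the IAO charge, at B3LYP-D3(BJ)/def2-SVP. The calculation finds an N3-C2 bond order of 0.39 at the transition state and an N8-C9 bond order of 0.23. The azide chain at that point has an N8-N7 bond order of 1.38 and an N3-N7 bond order of 2.04, and the old alkene link has a C9-C2 bond order of 1.45. N3-C2 has covered 40% of the way to its product bond order, and N8-C9 has covered 24% of the way to its product bond order. The two forming bonds have made 32% of their change in bond order on average. Where on the path does that place the saddle point? The blind forecast that the transition state would be early holds: the saddle point is early. Does the path break into stages? Along the path the bonds change in one stage, with a synchronicity of 0.76 at the transition state.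

Does charge pass between the partners on the way up? Partner B has given up 0.19 e of charge at the transition state, and partner A has taken up 0.19 e of charge at the transition state. Which pair of orbitals stands nearer? The gap from the HOMO of partner B to the LUMO of partner A at B3LYP-D3(BJ)/def2-SVP, 4.5 eV, is smaller than the gap from the HOMO of partner A to the LUMO of partner B at B3LYP-D3(BJ)/def2-SVP, 7.2 eV.

Now the energies, and first the terms in which they are read: unless the sentence names something else, read every energy as free energy (low modes after Grimme, 1 M) at ωB97M-V/def2-TZVP on geometries from B3LYP-D3(BJ)/def2-SVP in the gas phase and every barrier as measured from the separated molecules. What does the deformation of each partner cost, and what does their contact return? The 21.4 kcal/mol of electronic energy to distort partner A, the 5.9 kcal/mol of electronic energy to distort partner B and the electronic interaction energy of -18.8 kcal/mol between them add up to the barrier of 8.5 kcal/mol in electronic energy above the separated molecules at B3LYP-D3(BJ)/def2-SVP in the gas phase. Does the surrounding medium alter the height? The barrier, counted from the separated molecules, falls by 1.1 kcal/mol on the way from the gas phase into the SMD (solvation model based on density) continuum model of toluene, at B3LYP-D3(BJ)/def2-SVP, in electronic energy. In the other medium, the barrier, counted from the separated molecules, falls by 1.3 kcal/mol on the way from the gas phase into the SMD (solvation model based on density) continuum model of acetonitrile, at B3LYP-D3(BJ)/def2-SVP, in electronic energy. What remains is the height of the barrier itself, on more than one footing. The barrier in free energy (low modes after Grimme, 1 M) above the separated molecules in the gas phase, always with the saddle point and the minima on both sides as optimised at B3LYP-D3(BJ)/def2-SVP, comes to 21.4 kcal/mol at B3LYP-D3(BJ)/def2-SVP, 26.1 kcal/mol at B3LYP/6-31G(d), 25.0 kcal/mol at B3LYP-D3(BJ)/def2-TZVP, 21.3 kcal/mol at PBE0-D3(BJ)/def2-SVP and 27.6 kcal/mol at ωB97M-V/def2-TZVP. The blind forecast of 26.0 kcal/mol for the barrier in free energy (low modes after Grimme, 1 M) above the separated molecules at ωB97M-V/def2-TZVP//B3LYP-D3(BJ)/def2-SVP in the gas phase came out 1.6 kcal/mol too low, which counts as a hit.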